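`[NH:9]=[CH2:5].O=[C:6](O)[NH2:2]`

Notes to self: a four-centre exchange between an imine and carbamic acid. Read the groups on the reacting atoms before anything else. On the imine, C5 is a methylene end, double-bonded to N9, and N9 carries one hydrogen. On the acid, C6 carries three groups: the carbonyl oxygen, the hydroxyl group and the amino nitrogen N2. N2 has two hydrogens and is bonded to C6 alone.

The reaction as drawn: `[NH:9]=[CH2:5].O=[C:6](O)[NH2:2]>>O=[C:6](O)[NH:9][CH2:5][NH2:2]`

Compare the two sides of the arrow. N2 has left C6 and now stands on C5, and N9 has taken its place on C6. The carbonyl oxygen and the hydroxyl group stay on C6 on both sides. So C5-N2 forms, N9-C6 forms, C6-N2 breaks, and C5-N9 drops to a single bond. That makes two bonds that form and one that breaks. At the transition state the reacting atoms form a ring of four atoms: C5, N9, C6 and N2.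

What would one expect from the structures alone? The forecaster reasoned that the lone pair of N9 would add to the electrophilic C6 at the start of the path. It expected C6-N2 to lengthen only once N9 was well bonded to C6. The departing N2 would then be captured by C5, whose double bond to N9 should already be weakened. The forecaster pictured a single saddle point and two recognisable stages along the path. It concluded that N9-C6 would change before C6-N2. The saddle point should lie roughly midway, since the forming and breaking bonds would both be partly developed there. For the barrier, the forecaster reasoned that the amide-like C6-N2 bond would be strong. It reasoned too that no catalyst or proton relay would be there to soften the charge separation. In the forecaster's view the step would look like a forbidden-looking exchange and would cost more than a simple addition.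

Now to the calculation: the level is B3LYP-D3(BJ)/def2-SVP in the gas phase and the energies are given in electronic energy, unless something else is named; a barrier is counted from the complex of the two partners. Bond orders are Wiberg bond orders in the IAO basis.

Three bonds are the ones to watch along the path: C5-N2, N9-C6 and C6-N2. Begin close to the reactant end and see where these atoms stand. 2% into the stretch of the path in which the bonds change, the electronic energy at B3LYP-D3(BJ)/def2-SVP in the gas phase stands at 30.8 kcal/mol above the complex of the two partners; C5-N2 is 2.31 Å long (bond order 0.07), N9-C6 is 2.42 Å long (0.03), C6-N2 is 1.40 Å long (1.07).

Next, where on the path is the saddle point? The transition state lies at 38% of the stretch of the path in which the bonds change. The blind forecast that the transition state would be central holds: judged by how far the bond changes have come, the transition state is central.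

How high is that saddle point? The climb to it comes out as a barrier of 63.1 kcal/mol in electronic energy above the complex of the two partners at B3LYP-D3(BJ)/def2-SVP in the gas phase. Beside it stands a barrier of 61.4 kcal/mol in electronic energy above the complex of the two partners at ωB97M-V/def2-TZVP//B3LYP-D3(BJ)/def2-SVP in the gas phase. On the height, the blind forecast of 42.0 kcal/mol for the barrier in electronic energy above the complex of the two partners at B3LYP-D3(BJ)/def2-SVP in the gas phase lies 21.1 kcal/mol under the calculated value.

Do the bonds change together or one after the other? For each bond, look at the place where it passes the middle of its change. C5-N2 is half changed at 36% of the stretch of the path in which the bonds change, N9-C6 is half changed at 48% of that stretch, and C6-N2 is half changed at 56% of that stretch. The guess that the capture of N2 by C5 would come last does not hold: C5-N2 is the first of these bonds to be half changed. Now the sequence: the blind forecast that N9-C6 would change before C6-N2 along the path has the numbers leaning in its favour: they put N9-C6 ahead of C6-N2, though not by enough on every measure for a firm call. The forecast that the path would run in two stages does not hold: along the path the bonds change in one stage.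

What remains to look at is the far side of the saddle point, where the same three bonds can be read once more. 74% into the stretch of the path in which the bonds change, the electronic energy at B3LYP-D3(BJ)/def2-SVP in the gas phase stands at 35.2 kcal/mol above the complex of the two partners; C5-N2 is 1.48 Å long (bond order 0.98), N9-C6 is 1.51 Å long (0.90), C6-N2 is 1.91 Å long (0.29).

At 74% of that stretch the path is not yet at its end: the energy there lies 41.3 kcal/mol above the minimum at the product end of the path. The calculation gives a reaction energy in electronic energy between the minima at the two ends of the path at B3LYP-D3(BJ)/def2-SVP in the gas phase that comes to -6.1 kcal/mol.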